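The forecaster thought first of a double migration across one carbon-carbon bond. The structures as drawn say what has to happen. The reactant `C[CH2:1][CH:5](N)[C:8](C)(C)[O:6]N` carries the ethyl group and an amino group on C5, and two methyl groups and the aminooxy oxygen O6 on C8. In the product `C[CH2:1][C:8](C)(C)[CH:5](N)[O:6]N` the methylene carbon C1 sits on C8 and O6 sits on C5. C5-C1 breaks and C8-O6 breaks. C8-C1 forms and C5-O6 forms. The reacting atoms C1, C5, O6 and C8 make up a ring of four atoms at the transition state.

What would somebody say who has only these drawings? The forecaster pictured both migrating groups bridging C5 and C8 at once. It reasoned that two strong single bonds would have to be given up before the two new ones could pay anything back, and that no pi system would be at hand to spread the cost. The forecaster argued that the amino group on C5 could feed the electron deficiency developing there, and that the two methyl groups on C8 would ease the departure of the oxygen. Both effects were expected to take something off a very costly exchange. The forecaster judged that the reaction should give back some energy, so the saddle point was expected near the middle of the path. For the geometry it reasoned that the migrating carbon would stand about equally distant from C5 and C8. The oxygen was expected to bridge with tighter partial bonds than the carbon.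

Which of these items can be checked, and with what? The geometry comes before any energy. How long is the bond that the ethyl carbon gives up? It starts from a C5-C1 distance of 1.54 Å at the reactant end of the path, and the optimised saddle point has a C5-C1 distance of 2.21 Å at the transition state. On this length, the forecast of 2.10 Å for C5-C1 is 0.11 Å shorter than the calculated value and counts as a hit. What about the carbon-oxygen bond on the other side of the ring? The calculation finds a C8-O6 distance of 1.45 Å at the reactant end of the path and a C8-O6 distance of 2.23 Å at the transition state. The forecast of 1.92 Å for C8-O6 is 0.31 Å shorter than the calculated value. The two new contacts complete the ring, with a C8-C1 distance of 2.21 Å and a C5-O6 distance of 2.48 Å.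

Distances alone leave open how much bonding is left. For that a definition is needed: by bond order is meant the Wiberg bond order in the IAO basis, by charge the IAO charge, at B3LYP-D3(BJ)/def2-SVP. How far has each of the four bonds come? Of the two that are given up, C5-C1 has covered 71% of the way to its product bond order at the transition state, and C8-O6 has covered 81% of the way to its product bond order. Of the two that are made, C8-C1 has covered 34% of the way to its product bond order, whereas C5-O6 has covered 4% of the way to its product bond order. The guess that the oxygen would bridge with tighter partial bonds than the carbon does not hold. Where does the oxygen stand while it is held by so little? It carries -0.34 e on O6 at the reactant end of the path and -0.64 e on O6 at the transition state. Averaged over the ring, the four forming and breaking bonds have made 48% of their change in bond order on average. As to the place of the saddle point on the path, the blind forecast that the transition state would be central holds: the saddle point is central. Is this really one passage? The path has a single stage, and the saddle point has a single imaginary frequency of 686i cm-1.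

That leaves the height, and a height means nothing until its convention is fixed: the level is ωB97M-V/def2-TZVP//B3LYP-D3(BJ)/def2-SVP in the gas phase and the energies are given in electronic energy, unless something else is named; a barrier is counted from the minimum at the reactant end of the path. Between the two ends lies a -2.4 kcal/mol reaction energy in electronic energy between the minima at the two ends of the path at ωB97M-V/def2-TZVP//B3LYP-D3(BJ)/def2-SVP in the gas phase. The climb to the four-membered saddle point is a barrier in electronic energy above the minimum at the reactant end of the path at ωB97M-V/def2-TZVP//B3LYP-D3(BJ)/def2-SVP in the gas phase that comes to 85.7 kcal/mol. Set against that number, the blind forecast of 58.0 kcal/mol for the barrier in electronic energy above the minimum at the reactant end of the path at ωB97M-V/def2-TZVP//B3LYP-D3(BJ)/def2-SVP in the gas phase lies 27.7 kcal/mol under the calculated value.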